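`O=C1NC[CH2:1][CH2:9][NH:2]1`

C1-H9 has to form, and C9-H9 and C9-C1 have to break, in `O=C1NC[CH2:1][CH2:9][NH:2]1>>O=C(NC[CH3:1])[NH+:2]=[CH-:9]`. What changes in this step is this: a carbon-hydrogen bond forms, a carbon-carbon bond breaks, a carbon-hydrogen bond breaks and a carbon-nitrogen single bond becomes a double bond; the class of this step holds steps that start from one molecule, taken from two public data sets and computed anew, that share one pattern of such changes with it. The sorting looks at the changing bonds and at which of them share an atom, at nothing beyond in the molecule; the members hold up to 10 non-hydrogen atoms. Reactant first: a neutral six-membered cyclic urea. Walking the ring from the carbonyl carbon, I get an unlabelled nitrogen bearing one hydrogen, an unlabelled methylene, C1, C9, N2, and then the carbonyl carbon again. C1 and C9 are neighbouring methylene carbons, and H9 is one of the two hydrogens on C9. N2 bears one hydrogen and is bonded to C9 and to the carbonyl carbon. Now the changes, all in the same step. C9-C1 breaks, and this opens the ring. C9-H9 breaks and C1-H9 forms, with the hydrogen H9 ending up on C1. N2-C9 rises to a double bond. At the saddle point C1, C9 and H9 form a three-membered ring, and N2 lies outside it. The product is an open chain. C1 is now the methyl end of an ethyl group on the unlabelled nitrogen, with three hydrogens, the former H9 among them. C9 is now a terminal carbon with one hydrogen and a formal negative charge, and N2 carries a formal positive charge. One level throughout, B3LYP-D3(BJ)/def2-SVP, geometries and harmonic frequencies included; 298.15 K, an ideal gas at 1 atm; in this class one molecule passes through the saddle point; each barrier is taken from the minimum at the reactant end of the path. A Gibbs free energy of activation adds to the electronic barrier the changes in zero-point energy, thermal enthalpy and, times minus the temperature, entropy. This step's barrier is 86.0 kcal/mol in electronic energy and 81.9 kcal/mol in free energy: a correction of -4.1 kcal/mol. 89 steps counted for the class: a median correction of -5.5 kcal/mol, four in five between -6.4 kcal/mol and -4.3 kcal/mol; this step's correction lies over that range. For a further step of the class: its electronic barrier less 5.5 kcal/mol, margin 1.2 kcal/mol: enough in at least four of five counted steps. For this step the median correction gives 80.5 kcal/mol, the computed barrier 81.9 kcal/mol: a gap of 1.4 kcal/mol, outside the margin.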